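In `C[C@H:5]1[CH:2]=[C:7](c2ccncc2)[CH2:1][S:6]1(=O)=O>>C/[CH:5]=[CH:2]/[C:7](c1ccncc1)=[CH2:1].O=[S:6]=O`, a methyl group sits on C5 and a pyridine ring sits on C7, joined there through the ring carbon opposite its nitrogen. The step drawn here, read from left to right, is a cheletropic loss of sulfur dioxide from a 3-sulfolene to a diene. The reactant is a five-membered cyclic sulfone, its ring made of one sulfur and four carbons. S6 carries two oxygens and is bonded to C5 and C1. C5 also bears one hydrogen and is a stereocentre with its configuration drawn, C1 is a methylene carbon, and C2, which bears one hydrogen, shares the ring double bond with C7. The product side holds two separate molecules: the open-chain diene `[CH2:1]=[C:7](/[CH:2]=[CH:5]/C)c1ccncc1` and sulfur dioxide, `O=[S:6]=O`, made up of S6 and its two oxygens. C5-S6 breaks and C1-S6 breaks. C5-C2 rises to a double bond and C7-C1 rises to a double bond, while C2-C7 drops to a single bond. In the diene, C1 is a methylene end, C5 is an alkene carbon with no stereocentre left, and the methyl group on C5 stands trans to C7 across C5-C2. Electronic energies in the gas phase are used throughout; both levels are run on one set of geometries, from B3LYP-D3(BJ)/def2-SVP; each reaction energy is taken between the separate, relaxed molecules of the two sides. At B3LYP-D3(BJ)/def2-SVP this step's reaction energy is 9.7 kcal/mol; at B3LYP-D3(BJ)/def2-TZVP it is 13.5 kcal/mol; that is a shift of +3.8 kcal/mol. In this class, with 493 steps counted, the shift has a median of +4.1 kcal/mol, eight of ten from +2.3 kcal/mol to +5.6 kcal/mol; this step, one of those counted, lies inside that span. For a further step in this class, add 4.1 kcal/mol to its reaction energy at B3LYP-D3(BJ)/def2-SVP to estimate the one at B3LYP-D3(BJ)/def2-TZVP; the margin is 1.8 kcal/mol (how far the span above reaches from its median); it is the shift's spread that the margin measures: how near either level comes to the true value is another matter. Applied to this step, the rule turns 9.7 kcal/mol into 13.8 kcal/mol (plus 4.1 kcal/mol); the calculation at B3LYP-D3(BJ)/def2-TZVP has 13.5 kcal/mol, a gap of 0.3 kcal/mol, inside the margin.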